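`O=[c:9]1[o:5][n:4][c:7](-[c:6]2cccc(-c3ccncc3)c2)[o:1]1`

How high is the barrier of the step below, and how does that number depend on where the count starts and on the level of theory?

In the reactant, C6 is an aryl carbon bonded to the ring carbon C7, and C7 also carries O1 and N4. N4 is bonded to O5, while O5 and O1 both sit on the carbonyl carbon C9. The aryl ring carries a pyridyl group meta to C6. The ring of the reactant has five atoms.

The step as drawn is `O=[c:9]1[o:5][n:4][c:7](-[c:6]2cccc(-c3ccncc3)c2)[o:1]1>>O=[C:9]=[O:5].c1cc(-c2ccncc2)c[c:6]([N:4]=[C:7]=[O:1])c1`. C6-N4 forms, while C6-C7, N4-O5 and C9-O1 break. C7-O1 rises to a double bond, and O5-C9 rises to a double bond. The step drawn here, read from left to right, is a loss of carbon dioxide from a dioxazolone to an isocyanate (the Lossen type).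

From the structures one would expect a weak nitrogen-oxygen bond to be given up for the strong cumulated double bonds of the two products. The forecaster reasoned that the release of so stable a small molecule should make the step downhill. The forecaster expected the stretching of the nitrogen-oxygen bond to set the barrier. It reasoned that early release of carbon dioxide and a good migrating aryl group should pay back part of that cost. The forecaster thought the remote pyridyl group should barely matter. It judged that moderate heating should be enough for such a ring to fragment.

Energies are given in electronic energy at ωB97M-V/def2-TZVP//B3LYP-D3(BJ)/def2-SVP in the gas phase, unless something else is named, and a barrier is counted from the reactant at its lowest located minimum. The calculation arrives at a barrier of 45.0 kcal/mol in electronic energy above the reactant at its lowest located minimum at ωB97M-V/def2-TZVP//B3LYP-D3(BJ)/def2-SVP in the gas phase. The blind forecast of 33.0 kcal/mol for the barrier in electronic energy above the reactant at its lowest located minimum at ωB97M-V/def2-TZVP//B3LYP-D3(BJ)/def2-SVP in the gas phase was 12.0 kcal/mol too low.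

A second zero is available, and with it the climb comes out as a barrier of 44.9 kcal/mol in electronic energy above the minimum at the reactant end of the path at ωB97M-V/def2-TZVP//B3LYP-D3(BJ)/def2-SVP in the gas phase.

With the starting point settled, the level of theory comes next. The barrier in electronic energy above the reactant at its lowest located minimum in the gas phase, always with the saddle point and the minima on both sides as optimised at B3LYP-D3(BJ)/def2-SVP, comes to 42.3 kcal/mol at B3LYP-D3(BJ)/def2-SVP, 47.0 kcal/mol at M06-2X/6-311+G(d,p), 49.7 kcal/mol at M06-2X/def2-TZVP, 45.8 kcal/mol at ωB97X-D/def2-TZVP and 45.0 kcal/mol at ωB97M-V/def2-TZVP. Each of these levels can be set against the one that optimised the geometries. In electronic energy in the gas phase, the change from B3LYP-D3(BJ)/def2-SVP to M06-2X/6-311+G(d,p)//B3LYP-D3(BJ)/def2-SVP raises the barrier, counted from the reactant at its lowest located minimum, by 4.7 kcal/mol. In electronic energy in the gas phase, the change from B3LYP-D3(BJ)/def2-SVP to M06-2X/def2-TZVP//B3LYP-D3(BJ)/def2-SVP raises the barrier, counted from the reactant at its lowest located minimum, by 7.4 kcal/mol. In electronic energy in the gas phase, the change from B3LYP-D3(BJ)/def2-SVP to ωB97X-D/def2-TZVP//B3LYP-D3(BJ)/def2-SVP raises the barrier, counted from the reactant at its lowest located minimum, by 3.5 kcal/mol.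

The last question is where the step leads. The path ends with a reaction energy in electronic energy between the minima at the two ends of the path at ωB97M-V/def2-TZVP//B3LYP-D3(BJ)/def2-SVP in the gas phase that comes to -41.1 kcal/mol. The geometry's own level reports a reaction energy in electronic energy between the minima at the two ends of the path at B3LYP-D3(BJ)/def2-SVP in the gas phase that comes to -46.1 kcal/mol. The products show a reaction energy in electronic energy between the separate, relaxed molecules of the two sides at ωB97M-V/def2-TZVP//B3LYP-D3(BJ)/def2-SVP in the gas phase that comes to -38.3 kcal/mol. The blind forecast of -55.0 kcal/mol for the reaction energy in electronic energy between the separate, relaxed molecules of the two sides at ωB97M-V/def2-TZVP//B3LYP-D3(BJ)/def2-SVP in the gas phase was 16.7 kcal/mol too low.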